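At the reactant end of the path, before any bond has started to change, two molecules are present: the ketene `CC[C:4](C)=[C:6]=O` and the aldehyde `Fc1cc(F)cc([CH:3]=[O:8])c1`. The step as drawn runs `CC[C:4](C)=[C:6]=O.Fc1cc(F)cc([CH:3]=[O:8])c1>>CC[C@@:4]1(C)[C:6](=O)[O:8][C@H:3]1c1cc(F)cc(F)c1`. The step drawn here, read from left to right, is a [2+2] cycloaddition of a ketene with a carbonyl compound to a beta-lactone.

What does the ketene bring to the step? Its two cumulated double bonds run from C4 through C6 to an unlabelled oxygen. C4 stands at the carbon end of that chain and carries two alkyl groups, one ethyl and one methyl, and no hydrogen. C6 stands in the middle, bonded to C4 and to the oxygen and to nothing else.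

What does the aldehyde bring? Its carbonyl group is C3 double-bonded to O8. C3 carries one hydrogen and a phenyl ring, and O8 carries nothing beyond C3. That phenyl ring holds two fluorine atoms, each of them meta to the ring carbon that bears C3. The reacting carbon of the aldehyde thus sits directly on the fluorinated ring.

Which new bonds are needed? Two bonds form. The new bond C4-C3 joins the alkyl-bearing carbon of the ketene to the carbonyl carbon of the aldehyde. The new bond C6-O8 joins the central carbon of the ketene to the carbonyl oxygen of the aldehyde. Each molecule supplies two adjacent atoms.

What becomes of the old double bonds? C4-C6 drops to a single bond, and C3-O8 drops to a single bond. The unlabelled oxygen stays double-bonded to C6. Nothing leaves: every atom of both molecules is found in the product.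

What stands at the product end? The product `CC[C@@:4]1(C)[C:6](=O)[O:8][C@H:3]1c1cc(F)cc(F)c1` holds a four-membered ring of three carbons and one oxygen. Walking round it, one passes C4, C6, O8 and C3, and then returns to C4. C6 is now a lactone carbonyl carbon, bonded to C4, to O8 and to the unlabelled oxygen.

Which groups end up on that ring? C4 bears the ethyl and methyl groups and has no hydrogen. C3 bears its hydrogen and the fluorinated phenyl ring. C4 and C3 are ring neighbours, and both are stereocentres with a configuration given in the drawn product.

How far along the path from these reactants to this product does the saddle point lie?

A bond's progress is the share made of its change in Wiberg bond order from end to end of the path; the energies, electronic, in the gas phase, at B3LYP-D3(BJ)/def2-SVP, count from the complex of the two partners. 27.9 kcal/mol is the barrier, -23.6 kcal/mol the reaction energy. The saddle point has C4-C3 at 2.34 Å (bond order 0.27) and C6-O8 at 1.84 Å (bond order 0.39). 33%: so far, on the mean, the two forming bonds have come at the saddle point; over 342 steps of the class, computed alike, the median is 34%, and the middle eight tenths run from 29% to 41%: this step lies inside that span. Cut in two at their median reaction energy, -30.7 kcal/mol, these steps part so: the more downhill half has its saddle points at a median of 32%, the other half at 36%: 4 points apart, the more downhill half the less far along, but step by step the tie is weak (a correlation of +0.33 between reaction energy and progress; under +0.50): in this class the two halves do not part clearly; this step is of the less downhill half. Its class beside two others computed alike, in the order of their median reaction energies; each gives that median and the median of how far the bonds have come at the saddle points: 405 steps of the kind a 1,3-dipolar cycloaddition of a sulfine (a thiocarbonyl oxide) to an alkyne: -57.5 kcal/mol, 30%; this step's own class, 342 steps: -30.7 kcal/mol, 34%; 49 steps of the kind a loss of carbon monoxide from a pyrrole-2,3-dione to an imidoylketene: +39.7 kcal/mol, 75%. On a next step of this step's class allow for 7 points to either side of the class's median: eight of ten or more of its steps lie within that. At the more reliable ωB97M-V/def2-TZVP the median reaction energy for the 1,3-dipolar cycloaddition of a sulfine to an alkyne would be about -50 kcal/mol in place of -57.5 kcal/mol. At ωB97M-V/def2-TZVP the median reaction energy for the loss of carbon monoxide from a pyrrole-2,3-dione to an imidoylketene would be about +31 kcal/mol in place of +39.7 kcal/mol.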